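Question: for the step `C#C[C:7](=[O:4])[NH:8][CH3:2]>>[H]/[N:8]=[C:7](\C#C)[O:4][CH3:2]`, how far does the barrier differ between two kinds of calculation on one set of geometries, does this step go with its class, and what is to be allowed for on a next step of the class?

The carbonyl carbon C7 bears a terminal ethynyl group, the doubly bonded oxygen O4 and the nitrogen N8, and N8 bears one hydrogen and the methyl carbon C2. The steps classed with this one are steps that start from one molecule, taken from two public data sets and computed anew; they share one pattern of bonds with it: a carbon-oxygen bond forms, a carbon-nitrogen bond breaks, a carbon-nitrogen single bond becomes a double bond and a carbon-oxygen double bond becomes a single bond. In the steps of one class the same bonds change and the same ones share an atom; the members have at most 10 non-hydrogen atoms.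

The reactant is a secondary amide, and O4 and N8 are both bonded to C7, so O4 stands two bonds from N8 and three from C2. The methyl group shifts from nitrogen to oxygen: the C2-N8 bond breaks and the C2-O4 bond forms, in the same step. N8-C7 rises to a double bond and C7-O4 drops to a single bond. At the saddle point the reacting atoms C2, O4, C7 and N8 form a ring of four atoms. The product is an imidate: O4 now bears C2, and N8 bears its hydrogen beside the new double bond to C7. In the drawing that hydrogen stands on the same side of the double bond as the ethynyl group.

The geometries come from B3LYP-D3(BJ)/def2-SVP; the barriers, electronic energies in the gas phase, count from the minimum at the reactant end of the path. This step's barrier reads 78.8 kcal/mol at M06-2X/def2-TZVP and 75.2 kcal/mol at ωB97M-V/def2-TZVP, a move by -3.6 kcal/mol. That move has a median of -2.3 kcal/mol in its class (122 steps computed alike) and runs from -3.6 kcal/mol to -1.6 kcal/mol in eight of ten: this step lies at the lower edge of that span. What carries over to a next step computed alike is the barrier at M06-2X/def2-TZVP plus the class's median, with an allowance of 1.3 kcal/mol, as an estimate of the barrier at ωB97M-V/def2-TZVP: of the steps counted, eight of ten or more bear that out. If nothing is added, this step's barrier at M06-2X/def2-TZVP is 3.6 kcal/mol off the one at ωB97M-V/def2-TZVP; with the median added the sum reads 76.5 kcal/mol and misses by 1.3 kcal/mol: within the allowance. The 122 steps counted include this step.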